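What the forecaster saw was this step: `CC[CH:1]=[N+:4]=[N-:5].O=[N+]([O-])c1cccc(C[C:8]#[CH:9])c1>>CC[C@H:1]1[N:4]=[N:5][CH:9]=[C:8]1Cc1cccc([N+](=O)[O-])c1`. The forecaster thought that C1 should be the nucleophilic end of its molecule. I hold that thought and read the drawing myself. The step drawn here, read from left to right, is a 1,3-dipolar cycloaddition of a diazo compound to an alkyne. Partner A is `CC[CH:1]=[N+:4]=[N-:5]`, which bears C1, N4 and N5, and partner B is `[CH:9]#[C:8]Cc1cccc([N+](=O)[O-])c1`, which bears C8 and C9. On the left, C1 carries an ethyl group and a hydrogen. C1 is bonded to N4, and N4 to N5. That chain of three atoms is the reacting unit of partner A. In partner B, C9 is the terminal alkyne carbon. C8 is the inner one. C8 carries a methylene, and the methylene joins a benzene ring with a nitro group in the meta position. Two bonds form: C1-C8 and N5-C9. A five-membered ring closes, with C1, N4, N5, C9 and C8 as its members. C1-N4 drops to a single bond. C8-C9 is drawn triple on the left and double on the right. The ethyl group stays on C1. The methylene arm stays on C8. That is all I can read off the drawing.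

Now I follow the forecaster's road. The forecaster reasoned that the filled orbital of partner A should meet the empty orbital of partner B. It thought that the ethyl group would raise that filled orbital. It thought that this would help. It judged that the nitro group would do little to the alkyne across the methylene. The forecaster argued that C1 would have to reach the inner alkyne carbon C8. It reasoned that the larger orbital coefficients would pair poorly in that orientation. A barrier somewhat above the best case for such a pair should follow. The forecaster expected the carbon end to move ahead of the nitrogen end. C1-C8 should be the shorter forming bond, and N5-C9 should trail. The forecaster argued that the step would be strongly exothermic. It concluded that the transition state should come early.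

Now the calculation, one item at a time. I begin at the saddle point with the bond from the carbon end. The optimised structure has C1-C8 measuring 2.27 Å at the transition state. The forecast of 2.25 Å for C1-C8 turned out 0.02 Å too short, which counts as a hit. I commit to the nitrogen end now. The same structure has N5-C9 measuring 2.31 Å. The forecast of 2.50 Å for N5-C9 turned out 0.19 Å too long. The finished ring has C1-C8 measuring 1.50 Å at the product end of the path and N5-C9 measuring 1.43 Å.

Bond orders come next, and bond orders are Wiberg bond orders in the IAO basis and charges are IAO charges, at B3LYP-D3(BJ)/def2-SVP. The bond order of C1-C8 at the transition state, 0.30, and that of N5-C9, 0.26, are about the same. Around the ring, the calculation has a bond order of 1.30 for C1-N4 at the transition state, a bond order of 2.57 for C8-C9 and a bond order of 2.29 for N4-N5. As progress, C1-C8 has made 29% of its change in bond order, and N5-C9 has made 24% of its change in bond order. On average the two forming bonds stand at 27% of their change in bond order. The step has a synchronicity of 0.89 at the transition state. The blind forecast that the transition state would be early holds: the transition state is early. Along the path the bonds change in one stage.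

I check the charge on each side. Partner A has given up 0.11 e of charge at the transition state, and partner B has taken up 0.11 e of charge at the transition state.

Energies are the last thing I need. Unless something else is named, barriers are counted from the complex of the two partners and given in electronic energy, in the gas phase, at ωB97M-V/def2-TZVP//B3LYP-D3(BJ)/def2-SVP. I start with the frontier orbitals. The calculation places the HOMO of partner A at -5.7 eV at B3LYP-D3(BJ)/def2-SVP and the LUMO of partner B at -2.6 eV at B3LYP-D3(BJ)/def2-SVP. For the opposite pairing, the calculation places the HOMO of partner B at -7.5 eV at B3LYP-D3(BJ)/def2-SVP and the LUMO of partner A at -1.2 eV at B3LYP-D3(BJ)/def2-SVP. The gap from the HOMO of partner B to the LUMO of partner A at B3LYP-D3(BJ)/def2-SVP, 6.3 eV, is larger than the gap from the HOMO of partner A to the LUMO of partner B at B3LYP-D3(BJ)/def2-SVP, 3.1 eV. Across the whole step, I get a -53.9 kcal/mol reaction energy at ωB97M-V/def2-TZVP//B3LYP-D3(BJ)/def2-SVP in the gas phase, in electronic energy, between the minima at the two ends of the path. The climb comes out as an 18.9 kcal/mol barrier at ωB97M-V/def2-TZVP//B3LYP-D3(BJ)/def2-SVP in the gas phase, in electronic energy, above the complex of the two partners. The blind forecast of 15.0 kcal/mol for the barrier in electronic energy above the complex of the two partners at ωB97M-V/def2-TZVP//B3LYP-D3(BJ)/def2-SVP in the gas phase turned out 3.9 kcal/mol too low.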